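`COC(=O)[c:1]1[n:4][n:3][n:5](-c2c(F)c(F)c(F)c(F)c2F)[n:2]1`

I start with the drawing. The ester group sits on C1. The pentafluorophenyl group sits on N5. The ring has five atoms, four of them nitrogen. N2 stands between C1 and N5. N3 and N4 lie next to each other between N5 and C1. Here is the step as drawn: `COC(=O)[c:1]1[n:4][n:3][n:5](-c2c(F)c(F)c(F)c(F)c2F)[n:2]1>>COC(=O)[C:1]#[N+:2][N-:5]c1c(F)c(F)c(F)c(F)c1F.[N:4]#[N:3]`. As drawn, from left to right, this step is a loss of dinitrogen from a 2,5-disubstituted tetrazole to a nitrile imine.

I commit to the bonds. C1-N4 breaks. N5-N3 breaks. N3 and N4 leave as dinitrogen, drawn with a triple bond. C1-N2 is drawn as a triple bond on the right. The right side also shows a formal plus on N2 and a formal minus on N5.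

How high should the climb be? The forecaster reasoned that plain tetrazoles of this type would fragment only on strong heating. It thought that the ester group would conjugate with the new triple bond. The forecaster argued that the pentafluorophenyl group would stabilise the negative charge building on N5. The forecaster concluded that both groups would bring the barrier under that of a plain case. And the balance of the step? The forecaster reasoned that dinitrogen would be a strong sink, but that the ring's aromatic stabilisation would be lost. It expected the reactive dipole left behind to tip the balance uphill.

Now I need a real number. I fix the count first. Barriers are counted from the reactant at its lowest located minimum; unless something else is named they are given in electronic energy, in the gas phase, at ωB97M-V/def2-TZVP//B3LYP-D3(BJ)/def2-SVP. The saddle point stands at a barrier of 39.3 kcal/mol in electronic energy above the reactant at its lowest located minimum at ωB97M-V/def2-TZVP//B3LYP-D3(BJ)/def2-SVP in the gas phase. The blind forecast of 34.0 kcal/mol for the barrier in electronic energy above the reactant at its lowest located minimum at ωB97M-V/def2-TZVP//B3LYP-D3(BJ)/def2-SVP in the gas phase was 5.3 kcal/mol too low.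

Where does the count start? I try the other zero. That gives a barrier of 39.3 kcal/mol in electronic energy above the minimum at the reactant end of the path at ωB97M-V/def2-TZVP//B3LYP-D3(BJ)/def2-SVP in the gas phase.

I turn to the level of theory. Keeping the structures of the saddle point and of the minima on both sides as B3LYP-D3(BJ)/def2-SVP gave them, the barrier in electronic energy above the reactant at its lowest located minimum in the gas phase is 30.1 kcal/mol at B3LYP-D3(BJ)/def2-SVP, 26.9 kcal/mol at B3LYP-D3(BJ)/def2-TZVP, 36.4 kcal/mol at M06-2X/6-311+G(d,p), 38.3 kcal/mol at ωB97X-D/6-311+G(d,p) and 39.3 kcal/mol at ωB97M-V/def2-TZVP. I take the shifts one at a time. Set against B3LYP-D3(BJ)/def2-SVP, B3LYP-D3(BJ)/def2-TZVP//B3LYP-D3(BJ)/def2-SVP lowers the barrier, counted from the reactant at its lowest located minimum, by 3.2 kcal/mol, both in electronic energy in the gas phase. Then comes the next one. Set against B3LYP-D3(BJ)/def2-SVP, M06-2X/6-311+G(d,p)//B3LYP-D3(BJ)/def2-SVP raises the barrier, counted from the reactant at its lowest located minimum, by 6.3 kcal/mol, both in electronic energy in the gas phase. One more remains. Set against B3LYP-D3(BJ)/def2-SVP, ωB97X-D/6-311+G(d,p)//B3LYP-D3(BJ)/def2-SVP raises the barrier, counted from the reactant at its lowest located minimum, by 8.2 kcal/mol, both in electronic energy in the gas phase.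

Now I go to where the step leads. I find a reaction energy of 13.2 kcal/mol in electronic energy between the minima at the two ends of the path at ωB97M-V/def2-TZVP//B3LYP-D3(BJ)/def2-SVP in the gas phase. I also find a reaction energy of 8.9 kcal/mol in electronic energy between the minima at the two ends of the path at B3LYP-D3(BJ)/def2-SVP in the gas phase. I then note a reaction energy of 15.7 kcal/mol in electronic energy between the separate, relaxed molecules of the two sides at ωB97M-V/def2-TZVP//B3LYP-D3(BJ)/def2-SVP in the gas phase. The blind forecast of 10.0 kcal/mol for the reaction energy in electronic energy between the separate, relaxed molecules of the two sides at ωB97M-V/def2-TZVP//B3LYP-D3(BJ)/def2-SVP in the gas phase was 5.7 kcal/mol too low.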